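`CO[C:2](C)=[C:5]=O.C1CC([CH:3]=[O:1])C1`

How much does the barrier of this ketene and aldehyde ring closure move when a single group is exchanged, and what else moves with it?

Let us begin with the one position that varies: the group on C3, the aldehyde carbon. Six groups are tried there, each with its own aldehyde: cyclobutyl in `O=CC1CCC1`, dimethoxymethyl in `COC(C=O)OC`, difluoromethyl in `O=CC(F)F`, propyl in `CCCC=O`, a cyclic group with two oxygens in `O=CC1OCCO1` and a substituted benzene ring in `O=Cc1cccc(C(F)(F)F)c1`. The ketene is the same in all six members.

Take the cyclobutyl member as your example and write it out: `CO[C:2](C)=[C:5]=O.C1CC([CH:3]=[O:1])C1>>CO[C@@:2]1(C)[C:5](=O)[O:1][C@@H:3]1C1CCC1`. The ketene `CO[C:2](C)=[C:5]=O` carries a methoxy group and a methyl group on C2, and C5 is its central carbon, double-bonded to C2 and to its own oxygen. The aldehyde `[O:1]=[CH:3]C1CCC1` brings C3 and O1. Two bonds form in every member, C2-C3 and C5-O1. In the same step, C2-C5 drops to a single bond, and C3-O1 drops to a single bond. The product `CO[C@@]1(C)C(=O)O[C@@H]1C1CCC1` holds a four-membered ring of three carbon atoms and one oxygen atom.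

Now look at what differs. Each varied group is attached directly to C3, one of the reacting carbons, and you can sort the aldehydes by what that group is made of. Cyclobutyl in `[O:1]=[CH:3]C1CCC1` and propyl in `CCC[CH:3]=[O:1]` consist of carbon and hydrogen alone. Dimethoxymethyl in `COC([CH:3]=[O:1])OC` and the cyclic group in `[O:1]=[CH:3]C1OCCO1` both join C3 to a carbon bearing two oxygens. Those oxygens belong to two separate methoxy groups in dimethoxymethyl and to a five-membered ring in the cyclic group. Difluoromethyl in `[O:1]=[CH:3]C(F)F` joins C3 to a carbon bearing two fluorines. In `[O:1]=[CH:3]c1cccc(C(F)(F)F)c1`, C3 sits on a benzene ring, with a trifluoromethyl group in the meta position.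

So how high is the barrier in each case? The level is ωB97M-V/def2-TZVP//B3LYP-D3(BJ)/def2-SVP in the gas phase and the energies are given in electronic energy, unless something else is named; a barrier is counted from the separated molecules. Set the members side by side in pairs, and start with a group of carbon and hydrogen next to a group with two oxygens: the barrier in electronic energy above the separated molecules at ωB97M-V/def2-TZVP//B3LYP-D3(BJ)/def2-SVP in the gas phase for the cyclobutyl member, 14.7 kcal/mol, and that for the dimethoxymethyl member, 14.6 kcal/mol, are about the same. Next, put the group with two fluorines next to the cyclic group with two oxygens: the barrier in electronic energy above the separated molecules at ωB97M-V/def2-TZVP//B3LYP-D3(BJ)/def2-SVP in the gas phase for the difluoromethyl member, 13.7 kcal/mol, and that for the 1,3-dioxolan-2-yl member, 14.2 kcal/mol, are about the same. The remaining pair brings the benzene ring and the open carbon chain: the barrier in electronic energy above the separated molecules at ωB97M-V/def2-TZVP//B3LYP-D3(BJ)/def2-SVP in the gas phase for the 3-(trifluoromethyl)phenyl member, 14.9 kcal/mol, and that for the propyl member, 15.4 kcal/mol, are about the same. Across all six, the calculation finds a range of 1.7 kcal/mol between the lowest and the highest value of the barrier in electronic energy above the separated molecules at ωB97M-V/def2-TZVP//B3LYP-D3(BJ)/def2-SVP in the gas phase in the series.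

What else changes from member to member? We will take one quantity at a time, with one convention for what comes next: the charges are IAO charges and the bond orders are of Wiberg's kind, in the IAO basis, at B3LYP-D3(BJ)/def2-SVP. Where does the saddle point lie on the way from the two molecules to the ring? The transition state is early in all six members.

How long is C5-O1 at that saddle point? In rising order of the length of C5-O1 at the transition state: the 3-(trifluoromethyl)phenyl member, 1.87 Å, and the cyclobutyl member, 1.87 Å, and the propyl member, 1.89 Å, about the same; the 1,3-dioxolan-2-yl member, 1.98 Å; the dimethoxymethyl member, 2.07 Å; the difluoromethyl member, 2.11 Å.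

Now the charges, beginning at the atom that carries the varied group. What charge does C3 have there? In rising order of the charge on C3 at the transition state: the 1,3-dioxolan-2-yl member, 0.17 e, and the difluoromethyl member, 0.17 e, and the 3-(trifluoromethyl)phenyl member, 0.19 e, and the dimethoxymethyl member, 0.19 e, about the same; the cyclobutyl member, 0.22 e, and the propyl member, 0.22 e, about the same. And what about C2, the atom it is bonding to? In rising order of the charge on C2 at the transition state: the cyclobutyl member, 0.04 e, and the propyl member, 0.04 e, and the 1,3-dioxolan-2-yl member, 0.05 e, and the 3-(trifluoromethyl)phenyl member, 0.05 e, about the same; the difluoromethyl member, 0.08 e, and the dimethoxymethyl member, 0.08 e, about the same.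

How evenly do the two new bonds change? Keep the same groupings for this. The groups of carbon and hydrogen alone come with a synchronicity of 0.74 at the transition state of the cyclobutyl member and a synchronicity of 0.78 at the transition state of the propyl member. The groups with two oxygens come with a synchronicity of 0.93 at the transition state of the dimethoxymethyl member and a synchronicity of 0.90 at the transition state of the 1,3-dioxolan-2-yl member. The groups with fluorine come with a synchronicity of 0.87 at the transition state of the difluoromethyl member and a synchronicity of 0.61 at the transition state of the 3-(trifluoromethyl)phenyl member.

Stay with the benzene ring for a moment. Which of its two new bonds has come further? C5-O1 is further along than C2-C3 at the transition state of the 3-(trifluoromethyl)phenyl member. As for the pair of them, the two forming bonds have made 25% of their change in bond order on average at the transition state of the 3-(trifluoromethyl)phenyl member.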